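The forecaster could see the two drawn structures, the list of bonds that change, and the level and medium of the calculation; no geometry of the saddle point and no energy was available to it. The reactant is `C=[C:6]1O[C:8]1(C)[C:2](C)=[CH2:9]`, a three-membered ring of C6, the oxygen atom and C8. C6 bears a methylene group outside the ring. C8 bears a methyl group and the isopropenyl unit, in which C2 carries a methyl group and a double bond to the terminal carbon C9. The product is `C=[C:6]1O[C:8](C)=[C:2](C)[CH2:9]1`, a five-membered ring of C6, the oxygen atom, C8, C2 and C9. Between the two drawings C8-C6 breaks and C9-C6 forms. C9-C2 drops to a single bond, and C8-C2 rises to a double bond. The four reacting atoms C6, C8, C2 and C9 make up a ring of four at the transition state.

From these drawings the forecaster reasoned that the ring bond to be broken would be weak and polarised. It reasoned that C8 should be stabilised, as that bond stretches, by the neighbouring isopropenyl group and by its own methyl group, and that the methyl group on C2 would add to this support. The forecaster pictured allyl-type character with considerable charge separation in the stretched arrangement. Because a bond so easily loosened should give way readily, the forecaster expected the old bond to be substantially broken at the transition state. The new bond was expected to be long there, since in the forecaster's view C9 could begin to bond only once the allyl fragment had turned into reach. The forecaster argued that relief of the small ring and the allylic support should keep the barrier moderate for a shift of this kind. The forecaster judged that the geometry would be like neither side, so it expected a central transition state.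

The geometry of the saddle point comes first. The calculation gives C8-C6 at 1.86 Å and C9-C6 at 2.29 Å at the transition state. For the electronic description a convention is needed: bond orders are Wiberg bond orders in the IAO basis and charges are IAO charges, at B3LYP-D3(BJ)/def2-SVP on the data set's geometries. The calculation assigns a bond order of 0.50 for C8-C6 at the transition state and a bond order of 0.35 for C9-C6. On the shares of change: C8-C6 has made 49% of its change in bond order, and C9-C6 has made 35% of its change in bond order. The two bonds of the allyl fragment show a bond order of 1.52 for C9-C2 and a bond order of 1.33 for C8-C2. As to charge separation, the calculation places 0.17 e on C6, 0.18 e on C8 and -0.29 e on C9.

The energies need their convention as well: barriers are counted from the reactant as the data set optimised it on its own; unless something else is named they are given in electronic energy, in the gas phase, at B3LYP-D3/TZVP. The saddle point and the energies, at B3LYP-D3/TZVP, come from the RGD1 data set, which assigned the saddle point to this reaction with a trained classifier and reports no path followed from it at a DFT level; ours, on the data set's geometries, are the bond orders and charges, at B3LYP-D3(BJ)/def2-SVP. The data set lists this step in the opposite direction: the side told here as the reactant is the one that it lists as the product, and the barrier told here is counted from the data set's own energies of the saddle point and of that side. For the step as told here the calculation gives a barrier of 60.4 kcal/mol in electronic energy at B3LYP-D3/TZVP in the gas phase (above the reactant as the data set optimised it on its own). The two sides are compared by a reaction energy in electronic energy at B3LYP-D3/TZVP in the gas phase (between the molecules of the two sides, each as the data set optimised it on its own) that comes to -31.3 kcal/mol. For the back reaction the calculation gives a reverse barrier in electronic energy at B3LYP-D3/TZVP in the gas phase (above the product as the data set optimised it on its own) that comes to 91.6 kcal/mol.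

The verdicts can now be taken item by item. On the breaking bond: the blind forecast of 2.15 Å for C8-C6 at the transition state came out 0.29 Å too long. On the forming bond: the forecast of 2.45 Å for C9-C6 came out 0.16 Å too long. On the position of the saddle point: the blind forecast that the transition state would be central holds: this is a central transition state. On the height of the barrier: the blind forecast of 27.0 kcal/mol for the barrier in electronic energy at B3LYP-D3/TZVP in the gas phase (above the reactant as the data set optimised it on its own) came out 33.4 kcal/mol too low.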